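Which bonds change in `C[N+:7]([C-:5](C1OCCO1)[CH:9]=[CH2:8])=[CH2:2]>>C[N:7]1[C:5](C2OCCO2)=[CH:9][CH2:8][CH2:2]1`, and what barrier does the calculation give for this step? The bond to be made is C2-C8, and no bond is drawn as broken: N7-C2 drops to a single bond, C9-C8 drops to a single bond, and C5-C9 rises to a double bond. As drawn, from left to right, this step is a 1,5-electrocyclisation of a C-vinyl azomethine ylide. The reactant, `C[N+:7]([C-:5](C1OCCO1)[CH:9]=[CH2:8])=[CH2:2]`, carries a formal positive charge on N7 and a formal negative charge on C5. N7 bears a methyl group, is double-bonded to the methylene carbon C2 and is single-bonded to C5. Besides N7, C5 bears two groups. One is the vinyl group made of C9 and C8, with C9 holding one hydrogen and C8 as its methylene end. The other is a saturated five-membered ring of three carbons and two oxygens, a cyclic acetal, joined to C5 through the carbon that stands between the two oxygens. C5 itself holds no hydrogen. The reacting atoms form an open chain of five, in the sequence C2, N7, C5, C9, C8, with a methylene carbon at each end. The product, `C[N:7]1[C:5](C2OCCO2)=[CH:9][CH2:8][CH2:2]1`, carries no formal charges. Its new feature is a five-membered ring of N7, C5, C9, C8 and C2, closed by C2-C8, with a ring double bond between C5 and C9. C5 keeps the acetal ring on that double bond, and N7 is now a neutral ring nitrogen with its methyl group. The geometries come from B3LYP-D3(BJ)/def2-SVP; the barriers, electronic energies in the gas phase, count from the reactant at its lowest located minimum. 9.9 kcal/mol at B3LYP-D3(BJ)/def2-SVP, 7.7 kcal/mol at ωB97M-V/def2-TZVP: this step's barrier moves by -2.2 kcal/mol between the two. In its class, 49 steps computed alike, the same change comes to -1.6 kcal/mol in the median and to between -1.9 kcal/mol and -0.7 kcal/mol in eight of ten: this step lies under the lower end of that span. Add the class's median to a barrier at B3LYP-D3(BJ)/def2-SVP: in eight of ten or more of these steps the sum lay within 0.9 kcal/mol of the barrier at ωB97M-V/def2-TZVP; on a next step of the class allow for as much. This step's own sum, 8.3 kcal/mol, misses its barrier at ωB97M-V/def2-TZVP by 0.6 kcal/mol: within the allowance; that allowance is the span's longer side: a step can lie beyond the nearer end of the span and within the allowance; taken as it is, the barrier at B3LYP-D3(BJ)/def2-SVP misses that at ωB97M-V/def2-TZVP by 2.2 kcal/mol; this step is itself among the 49 steps counted.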